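Two bonds have to form in `O=C1CC[N+:1](=[CH2:4])[N-:8]1.C1CC1[N:7]=[CH2:3]>>O=C1CC[N:1]2[CH2:4][CH2:3][N:7](C3CC3)[N:8]12`: C4-C3 and N8-N7. C4-N1 drops to a single bond, and C3-N7 drops to a single bond. The formal charges on N1 and N8 disappear, and the cyclopropyl group stays on N7. The product `O=C1CCN2CCN(C3CC3)N12` has two five-membered rings that share the bond between two nitrogen atoms. As drawn, from left to right, this step is a 1,3-dipolar cycloaddition of an azomethine imine to an imine. This way round is computed here as a rival to the other one; whether partners of these two kinds take it in an experiment is not said here. The saddle point between the two ends of the path has the endo shape. How high does it stand? Which number belongs to which kind of energy, and which to which starting point of the count?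

As a convention, unless something else is named, an energy here is an electronic energy at ωB97M-V/def2-TZVP on geometries from B3LYP-D3(BJ)/def2-SVP in the gas phase, and a barrier is counted from the separated molecules. On this footing the calculation arrives at a barrier of 22.8 kcal/mol in electronic energy above the separated molecules at ωB97M-V/def2-TZVP//B3LYP-D3(BJ)/def2-SVP in the gas phase. The first term to enter is the zero-point energy. Zero-point energy is the energy of vibration that a molecule retains even in its lowest vibrational state. With this term the saddle point comes to a barrier of 24.6 kcal/mol in electronic energy with zero-point energy above the separated molecules at ωB97M-V/def2-TZVP//B3LYP-D3(BJ)/def2-SVP in the gas phase. The next kind of energy is enthalpy, and the step shows a barrier of 23.9 kcal/mol in enthalpy above the separated molecules at ωB97M-V/def2-TZVP//B3LYP-D3(BJ)/def2-SVP in the gas phase. For free energy, the computed value is a barrier of 38.1 kcal/mol in free energy (harmonic, 1 atm) above the separated molecules at ωB97M-V/def2-TZVP//B3LYP-D3(BJ)/def2-SVP in the gas phase. The treatment of the low modes is the next choice, and it gives a barrier of 38.2 kcal/mol in free energy (low modes after Grimme, 1 atm) above the separated molecules at ωB97M-V/def2-TZVP//B3LYP-D3(BJ)/def2-SVP in the gas phase. A change of standard state leads to a barrier of 36.2 kcal/mol in free energy (harmonic, 1 M) above the separated molecules at ωB97M-V/def2-TZVP//B3LYP-D3(BJ)/def2-SVP in the gas phase. The same change, taken with the other treatment of the low modes, leads to a barrier of 36.3 kcal/mol in free energy (low modes after Grimme, 1 M) above the separated molecules at ωB97M-V/def2-TZVP//B3LYP-D3(BJ)/def2-SVP in the gas phase.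

From where is the count taken? The two partners also form a complex, and this second zero yields a barrier of 28.2 kcal/mol in electronic energy above the complex of the two partners at ωB97M-V/def2-TZVP//B3LYP-D3(BJ)/def2-SVP in the gas phase. On the free-energy scale the same zero yields a barrier of 31.5 kcal/mol in free energy (harmonic, 1 M) above the complex of the two partners at ωB97M-V/def2-TZVP//B3LYP-D3(BJ)/def2-SVP in the gas phase. Counted from the complex of the two partners the barrier in electronic energy at B3LYP-D3(BJ)/def2-SVP in the gas phase is 7.7 kcal/mol higher than counted from the separated molecules. Keep basis-set superposition in mind: with a double-zeta basis, partners that sit close use each other's basis functions, so the complex and the saddle point both come out a few kcal/mol too low relative to the separated molecules.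

The step ends in the product. The step has a reaction energy in electronic energy between the minima at the two ends of the path at ωB97M-V/def2-TZVP//B3LYP-D3(BJ)/def2-SVP in the gas phase that comes to -3.4 kcal/mol. The path shows a reaction energy in electronic energy between the minima at the two ends of the path at B3LYP-D3(BJ)/def2-SVP in the gas phase that comes to 0.6 kcal/mol.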